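Student: how do I work through this fragmentation, and what do I have to find?

The problem is the reaction `C=[C:8](C)/[C:9](C)=[CH:2]\[O:6]O>>C[C:9]#[CH:2].C=[C:8](C)[O:6]O`. How high is the barrier above the reactant, and which of C8-O6 and C9-C8 is further along at the transition state? Give the answer in the following convention. Bond orders (Wiberg, IAO basis) and IAO charges are ours, at B3LYP-D3(BJ)/def2-SVP on the geometries of the RGD1 data set. The saddle point and the energies are that set's own: electronic energies at B3LYP-D3/TZVP in the gas phase, each side as the set optimised it, each molecule on its own. The set assigned the saddle point to this reaction with a trained classifier, and it reports no path followed from it at a DFT level.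

Begin with the drawn structures. In the reactant, C8 is bonded to C9, C9 is double-bonded to C2, and C2 carries O6 of the hydroperoxy group. In the products, O6 sits on C8, and C9 and C2 belong to a separate alkyne. So C8-O6 forms, while C9-C8 breaks and C2-O6 breaks. The four labelled atoms are linked in a chain in the reactant, and the new bond closes it, so the reacting atoms form a ring of four atoms at the transition state.

What are the distances in that ring? The optimised saddle point has C8-O6 at 1.62 Å and C9-C8 at 1.73 Å and C2-O6 at 1.93 Å at the transition state. How far has each bond changed there? In bond-order terms, C8-O6 stands at 64% of its change in bond order, and C9-C8 stands at 37% of its change in bond order. Between these two, at the transition state, C8-O6 is further along than C9-C8.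

How high is the climb? The calculation gives a 91.6 kcal/mol barrier above the reactant. What do the two products cost? The computed energies yield a reaction energy of 30.8 kcal/mol. For the back reaction there is a reverse barrier above the separate products that comes to 60.7 kcal/mol.

The answer: a barrier of 91.6 kcal/mol above the reactant at B3LYP-D3/TZVP; C8-O6 further along than C9-C8 at the transition state.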